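Two bonds have to change in `COc1cccc([S@H+:8][SiH2-:1])c1>>COc1cccc([S:8][SiH3:1])c1`: Si1-H8 has to be made and S8-H8 has to be broken. The step drawn here, read from left to right, is a shift of a hydrogen from sulfur to silicon in the Lewis adduct of a silylene with a single thiol molecule, the second half of the insertion into the S-H bond, computed in the gas phase.

On the left, S8 is bonded to a ring carbon, to Si1 and to H8, and it bears a formal positive charge. Si1 bears a formal negative charge and two hydrogens besides its bond to S8. The two formal charges stand on neighbouring atoms. On the right, in `COc1cccc([S:8][SiH3:1])c1`, both formal charges are gone: S8 is bonded to the ring carbon and to Si1 alone, and Si1 carries three hydrogens, the former H8 among them. The count of hydrogens goes from one to none on S8 and from two to three on Si1. S8 and Si1 are joined on both sides of the arrow, so H8 moves between two neighbours. No other molecule enters the step as drawn, and the six-membered ring with its methoxy group, meta to the sulfur, is drawn alike on both sides. The drawing leaves open where the transition state lies, how high it stands and what the reaction energy is.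

Two conventions apply from here on. The setting, unless another is named: electronic energy, B3LYP-D3(BJ)/def2-SVP, the gas phase, with a barrier measured from the minimum at the reactant end of the path. The charges are IAO charges and the bond orders are of Wiberg's kind, in the IAO basis.

The bonds to watch near the start of the stretch are Si1-H8 and S8-H8, and the atom they have in common is H8. In the calculation, once 6% of the stretch of the path in which the bonds change lies behind, the electronic energy at B3LYP-D3(BJ)/def2-SVP in the gas phase has come to 9.5 kcal/mol above the minimum at the reactant end of the path; Si1-H8 measures 2.26 Å (bond order 0.07), S8-H8 measures 1.37 Å (0.90).

Where does the transition state lie? The transition state is reached at 60% of the stretch of the path in which the bonds change. How high does it stand? The calculation gives a barrier of 13.3 kcal/mol above the minimum at the reactant end of the path, in electronic energy at B3LYP-D3(BJ)/def2-SVP in the gas phase. Beside it stands a barrier of 17.9 kcal/mol above the minimum at the reactant end of the path, in electronic energy at ωB97M-V/def2-TZVP//B3LYP-D3(BJ)/def2-SVP in the gas phase. Is this transition state early or late? Early or late is judged here by the bond orders: on average the two forming and breaking bonds have come 57% of their way at the transition state (early under 40%, late over 60%), which makes it central; the place on the way, in per cent of the stretch, is a second measure. Along the path the bonds change in one stage.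

Which distances does H8 have to Si1 and to S8 once the transition state lies behind? Once 72% of the stretch of the path in which the bonds change lies behind, the electronic energy at B3LYP-D3(BJ)/def2-SVP in the gas phase has come to 12.6 kcal/mol above the minimum at the reactant end of the path; Si1-H8 measures 1.58 Å (bond order 0.68), S8-H8 measures 1.76 Å (0.30). From the point at 72% of that stretch the energy has 58.0 kcal/mol yet to fall to the minimum at the product end of the path. The step has a -45.4 kcal/mol reaction energy between the minima at the two ends of the path, in electronic energy at B3LYP-D3(BJ)/def2-SVP in the gas phase.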